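At the reactant end of the path, before any bond has started to change, one neutral molecule stands alone. Drawn with labels on the reacting atoms, the reaction is `C[SiH:3](C)[CH2:9][C:6](c1cccc(Br)c1)=[O:8]>>C[SiH:3](C)[O:8][C:6](c1cccc(Br)c1)=[CH2:9]`. As drawn, from left to right, this step is a 1,3-shift of a silyl group from carbon to oxygen.

The reactant is a ketone whose carbonyl carbon is C6 and whose carbonyl oxygen is O8. C6 carries two carbon substituents. One is an aryl group, a benzene ring with a bromine atom at the meta position relative to the ring carbon bonded to C6. The other is the methylene carbon C9, which bears two hydrogens and is bonded to silicon. The silicon atom, Si3, carries two methyl groups and one hydrogen, and C9 is its fourth neighbour. The reacting atoms therefore form an open chain, Si3, C9, C6, O8, with silicon at one end and the carbonyl oxygen at the other. O8 has C6 as its sole neighbour, and no atom in the molecule carries a formal charge.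

Reading the two structures side by side gives the changes. Si3-O8 forms, and this new bond joins the two ends of the chain. Si3-C9 breaks, which leaves C9 with C6 and its two hydrogens as its neighbours. C9-C6 rises to a double bond, and C9 becomes a methylene end. C6-O8 drops to a single bond, and O8 becomes a bridging oxygen between C6 and Si3. One bond therefore forms, one breaks, and two change their order.

The product is a silyl enol ether. Its silicon atom keeps both methyl groups and its hydrogen, and its aryl group stays on C6 with the bromine atom in the same ring position. The groups on Si3 and the aryl group on C6 appear unchanged on both sides of the drawn reaction. The path from the saddle point runs down to these two structures, the ketone at one end and the silyl enol ether at the other.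

At B3LYP-D3(BJ)/def2-SVP in the gas phase: electronic energies, counted from the minimum at the reactant end of the path; a bond's progress is the share made of its change in Wiberg bond order between the path's two ends. 31.2 kcal/mol is the barrier, -7.5 kcal/mol the reaction energy. At the saddle point Si3-O8 measures 1.97 Å (bond order 0.42) and Si3-C9 measures 2.25 Å (bond order 0.40). On the mean the two forming and breaking bonds have come 55% of their way at the saddle point; the 56 steps of its class computed alike show a median of 54%, eight of ten between 52% and 55%: this step lies at the upper edge of that span, within a point of its end. These steps split at their median reaction energy, -7.7 kcal/mol: the more downhill half has its saddle points at a median of 54%, the other half at 54%: within a point of each other: in this class the two halves do not part; this step is of the less downhill half. Its class beside two others computed alike, in the order of their median reaction energies; each gives that median and the median of how far the bonds have come at the saddle points: an intramolecular Diels-Alder reaction, 333 steps: -36.3 kcal/mol, 35%; this step's class, 56 steps: -7.7 kcal/mol, 54%; a [2+2] cycloreversion of a beta-lactone to a ketene and a carbonyl compound, 164 steps: +25.2 kcal/mol, 62%. Within 2 points of the median of this step's class: there lie eight of ten or more of its steps, and so much a next step of the class has to allow for.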